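`O=C1CC[N+:4](=[CH2:7])[N-:9]1.CCC(=O)/[CH:2]=[CH:1]\C`

Read from the drawing, the alkene carries one group on each of its reacting carbons: C1 bears a methyl group and C2 bears a propanoyl group in `C/C=C\C(=O)CC`. The dipole `[CH2:7]=[N+:4]1CCC(=O)[N-:9]1` has a methylene end, C7, on N4, and its N9 is bonded to N4 and to a ring carbonyl carbon. The whole step is `O=C1CC[N+:4](=[CH2:7])[N-:9]1.CCC(=O)/[CH:2]=[CH:1]\C>>CCC(=O)[C@H:2]1[CH2:7][N:4]2CCC(=O)[N:9]2[C@H:1]1C`. Two bonds form, C7-C2 and N9-C1. C7-N4 drops to a single bond, and C2-C1 drops to a single bond. The second member, `C/[CH:1]=[CH:2]\C=O`, has a formyl group in place of the propanoyl group. The varied group stands on C2, an atom that gains a bond. Inside that group, the ethyl on the carbonyl carbon gives way to a hydrogen.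

The forecaster reasoned that an aldehyde would be the stronger acceptor. It argued that the ethyl group would push electron density into the carbonyl and widen the key orbital gap. The forecaster pictured that ethyl group close to the dipole's ring, and it thought the aldehyde hydrogen would pose no such problem. The forecaster concluded that the formyl member would have the lower barrier, and it guessed a definite size for the gap.

Unless something else is named, an energy here is an electronic energy at ωB97M-V/def2-TZVP on geometries from B3LYP-D3(BJ)/def2-SVP in the gas phase and a barrier is counted from the separated molecules. The members are compared by their endo transition states, and the exo ones are left out. The blind forecast that the formyl member would have the lower barrier holds: the barrier in electronic energy above the separated molecules at ωB97M-V/def2-TZVP//B3LYP-D3(BJ)/def2-SVP in the gas phase for the propanoyl member, 5.8 kcal/mol, is higher than that for the formyl member, 4.4 kcal/mol. As for the size of the gap, the blind forecast of 2.0 kcal/mol for the gap by which the formyl member would lie below the other, both barriers taken in electronic energy above the separated molecules at ωB97M-V/def2-TZVP//B3LYP-D3(BJ)/def2-SVP in the gas phase, came out 0.6 kcal/mol too large, which counts as a hit. Between the two members, the barrier in electronic energy above the separated molecules at ωB97M-V/def2-TZVP//B3LYP-D3(BJ)/def2-SVP in the gas phase of the propanoyl member lies 1.4 kcal/mol above that of the formyl member.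

At the varied carbon the bond to examine is C7-C2, and beside it stands N9-C1. The propanoyl transition state has C7-C2 at 2.19 Å and N9-C1 at 2.09 Å at the transition state of the propanoyl member. The formyl transition state has C7-C2 at 2.22 Å and N9-C1 at 2.05 Å at the transition state of the formyl member. The bond orders are of Wiberg's kind, in the IAO basis, at B3LYP-D3(BJ)/def2-SVP. On the bond at C2 and on overall progress, the two members are about the same in the C7-C2 distance and the mean share of their change in bond order that the two forming bonds have made, all at the transition state. At the carbon with the methyl group, N9-C1 at the transition state of the formyl member, 2.05 Å, is shorter than that bond at the transition state of the propanoyl member, 2.09 Å. Next comes the evenness of the bond changes: the synchronicity at the transition state of the propanoyl member, 0.95, is larger than that at the transition state of the formyl member, 0.89. Within the propanoyl member, N9-C1 and C7-C2 are about equally far along at the transition state of the propanoyl member. As for the position along the path, the transition state is early in both members.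

The products are `CCC(=O)[C@H]1CN2CCC(=O)N2[C@H]1C` and `C[C@@H]1[C@H](C=O)CN2CCC(=O)N12`, and at that end of the step the reaction energy in electronic energy between the separate, relaxed molecules of the two sides at ωB97M-V/def2-TZVP//B3LYP-D3(BJ)/def2-SVP in the gas phase for the propanoyl member, -44.7 kcal/mol, is lower than that for the formyl member, -43.4 kcal/mol. Finally, the barrier in electronic energy above the separated molecules at B3LYP-D3(BJ)/def2-SVP in the gas phase for the formyl member, -0.3 kcal/mol, is lower than that for the propanoyl member, 1.1 kcal/mol.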